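`C[C:2]1=[CH:6][C:5](=O)[C@@H:1]1c1ccco1`

C5-C1 has to break, C5-C6 and C2-C1 have to become double bonds, and C6-C2 has to become a single bond in `C[C:2]1=[CH:6][C:5](=O)[C@@H:1]1c1ccco1>>C/[C:2]([CH:6]=[C:5]=O)=[CH:1]/c1ccco1`.

As drawn, from left to right, this step is an electrocyclic ring opening of a cyclobutenone to a vinylketene.

The reactant is a four-membered ring of four carbon atoms, which run in the order C1, C2, C6, C5 and back to C1. C5 is the carbonyl carbon of the ring and carries the oxygen outside it. C2 and C6 are the two ends of the ring double bond: C2 bears a methyl group, and C6 bears a hydrogen. C1 is the one saturated ring carbon. It is a stereocentre, bonded to C2, to C5, to a hydrogen and to a furan ring, which is attached through the furan carbon next to the furan oxygen. The bond that breaks, C5-C1, thus joins the carbonyl carbon to the carbon that bears the furan ring. Neither the methyl group nor the furan ring has a bond among those that change, and the carbonyl oxygen stays double-bonded to C5.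

In the product the four-membered ring is gone and an open chain stands in its place. C5 now bears two double bonds, one to the oxygen and one to C6, and this is the ketene end of the chain. C1 has ceased to be a stereocentre: it bears its hydrogen and the furan ring and is double-bonded to C2. That new double bond is drawn with a fixed configuration, with the methyl group on C2 and the furan ring on C1 on opposite sides.

Both barriers are electronic energies in the gas phase, counted from the minimum at the reactant end of the path, on geometries from B3LYP-D3(BJ)/def2-SVP. Between B3LYP/def2-SVP and B3LYP-D3(BJ)/def2-SVP this step's barrier moves by -0.6 kcal/mol: from 26.2 kcal/mol to 25.6 kcal/mol. Its class, 95 steps computed alike, has a median of -0.6 kcal/mol for that change, with eight of ten from -1.0 kcal/mol to -0.3 kcal/mol: this step lies inside that span. A next step of this class computed alike: its barrier at B3LYP/def2-SVP plus the class's median, give or take 0.4 kcal/mol, is what to expect at B3LYP-D3(BJ)/def2-SVP: it held in eight of ten or more of these steps. For this step the sum is 25.6 kcal/mol and the barrier at B3LYP-D3(BJ)/def2-SVP 25.6 kcal/mol: 0.0 kcal/mol apart, within the allowance; without the median added the miss is 0.6 kcal/mol; this step is one of the 95 steps counted.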